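The forecaster could see the structures, the bonds that change, the level and the medium, and it could see no number of the calculation. The step as drawn is `C[N+:3](=[CH2:7])[N-:1]C(=O)C(F)(F)F.O=C[CH:4]=[CH2:9]>>C[N:3]1[CH2:7][CH2:9][C@H:4](C=O)[N:1]1C(=O)C(F)(F)F`. The step drawn here, read from left to right, is a 1,3-dipolar cycloaddition of an azomethine imine to an alkene. Partner A is `[CH2:7]=[N+:3](C)[N-:1]C(=O)C(F)(F)F`, which bears N1, N3 and C7, and partner B is `[CH2:9]=[CH:4]C=O`, which bears C4 and C9.

What do the structures show? In partner A, N3 carries a methyl group and stands between C7, a methylene end, and N1, which carries the trifluoroacetyl group. N3 bears the formal positive charge and N1 the formal negative one. In partner B, C9 is the terminal carbon of the alkene and C4 carries the formyl group. Two bonds form, C7-C9 and N1-C4. C7-N3 drops to a single bond, and C9-C4 drops to a single bond too. The product is `CN1CC[C@H](C=O)N1C(=O)C(F)(F)F`, a five-membered ring.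

Which ends should pair up most strongly? The forecaster reasoned that the trifluoroacetyl group would draw electron density away from N1, and so mistook C7 for the nucleophilic end of partner A, which in an azomethine imine is the terminal nitrogen, here N1. The formyl group should make C9 the electrophilic site of the alkene. On the forecaster's reasoning, C7-C9 should therefore lead, and it should stand shorter at the transition state than N1-C4. The forecaster guessed a length for each forming bond on these grounds of polarity alone.

What should set the height of the barrier? The forecaster argued that it would depend on the distortion of both partners and on the overlap of the frontier orbitals. The acylated nitrogen should push the barrier up, and the polarized alkene should offset that push.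

What should the transition state look like? The forecaster reasoned that a strongly exothermic step would have no late transition state. One bond would be ahead and the other still loose, and the forecaster judged the transition state to be central overall.

Now the saddle point itself. The transition state of the calculation is exo, with the formyl group s-cis to the reacting C9-C4 double bond. It has a single imaginary frequency of 325i cm-1.

How far apart do the reacting atoms stand there? The optimised structure has a C7-C9 distance of 2.09 Å at the transition state. The forecast of 2.15 Å for C7-C9 turned out 0.06 Å too long, which counts as a hit. At the other forming bond the same structure has an N1-C4 distance of 2.42 Å. The forecast of 2.45 Å for N1-C4 turned out 0.03 Å too long, which counts as a hit. For scale, the ring closes with a C7-C9 distance of 1.53 Å at the product end of the path and an N1-C4 distance of 1.47 Å.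

How high is the climb? What follows is electronic energy at ωB97M-V/def2-TZVP on geometries from B3LYP-D3(BJ)/def2-SVP in the gas phase, with each barrier counted from the separated molecules, wherever nothing else is named. The calculation arrives at an 8.6 kcal/mol barrier above the separated molecules, in electronic energy at ωB97M-V/def2-TZVP//B3LYP-D3(BJ)/def2-SVP in the gas phase. The blind forecast of 12.0 kcal/mol for the barrier in electronic energy above the separated molecules at ωB97M-V/def2-TZVP//B3LYP-D3(BJ)/def2-SVP in the gas phase turned out 3.4 kcal/mol too high.

What does the reshaping of each molecule cost? It takes 14.4 kcal/mol of electronic energy to distort partner A into its transition-state shape at B3LYP-D3(BJ)/def2-SVP in the gas phase. It takes 7.4 kcal/mol of electronic energy to distort partner B into its transition-state shape at B3LYP-D3(BJ)/def2-SVP in the gas phase. Against these stands an electronic interaction energy of -21.0 kcal/mol between the two distorted partners at the transition state at B3LYP-D3(BJ)/def2-SVP in the gas phase.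

Where does the step end? The two sides are separated by a reaction energy of -43.7 kcal/mol between the separate, relaxed molecules of the two sides, in electronic energy at ωB97M-V/def2-TZVP//B3LYP-D3(BJ)/def2-SVP in the gas phase.

The last question is how far the bonds have come at the saddle point. Bond orders are Wiberg bond orders in the IAO basis and charges are IAO charges, at B3LYP-D3(BJ)/def2-SVP. The computed structure has C7-C9 with a bond order of 0.42 at the transition state and N1-C4 with a bond order of 0.20. The two drawn double bonds appear with C7-N3 with a bond order of 1.37 and C9-C4 with a bond order of 1.51. Between the molecules the structure shows a net charge of 0.02 e on partner A at the transition state and a net charge of -0.02 e on partner B at the transition state. Measured against the whole path, C7-C9 stands at 41% of its change in bond order at the transition state, and N1-C4 stands at 19% of its change in bond order. The motion across the saddle point comes next: C7-C9 makes up 90% of the stretching of the two forming bonds in the imaginary mode, and N1-C4 makes up 10% of the stretching of the two forming bonds in the imaginary mode. The path runs in one stage, and along the path C7-C9 changes before N1-C4. On average the two forming bonds stand at 30% of their change in bond order at the transition state. The blind forecast that the transition state would be central does not hold: the transition state is early.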